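`C[C:9](=O)[O:5]/[C:8](C)=[CH:1]\[C:4](c1ccccc1F)=[O:7]`

An acetyl group sits on O5 and a methyl group on C8 at one end of the reacting chain, and a fluorinated benzene ring sits on C4 at the other, in the reaction as drawn: `C[C:9](=O)[O:5]/[C:8](C)=[CH:1]\[C:4](c1ccccc1F)=[O:7]>>C[C:9](=O)[O:7]/[C:4](c1ccccc1F)=[CH:1]\[C:8](C)=[O:5]`. As drawn, from left to right, this step is a 1,5-shift of an acyl group between the two oxygens of an enol ester of a 1,3-dicarbonyl compound. In the reactant, O5 is the ester oxygen: it is bonded to C9, the carbonyl carbon of the acetyl group, and to C8, the enol carbon. C8 is doubly bonded to C1, which carries one hydrogen. C1 is singly bonded to C4, a ketone carbon that bears O7 as its carbonyl oxygen. The benzene ring on C4 carries a fluorine atom on the ring carbon next to the point of attachment. Three carbons, C8, C1 and C4, separate the two oxygens. The two ends of this chain differ, with the methyl group on C8 and the fluorinated ring on C4, so the product is an isomer of the reactant and a different compound. One bond forms and one breaks: O7-C9 forms and O5-C9 breaks. The acetyl group moves as a unit and retains its own methyl group and carbonyl oxygen. The remaining four bonds change order along the chain: C4-C1 rises to a double bond, C1-C8 drops to a single bond, C8-O5 rises to a double bond, and O7-C4 drops to a single bond. In the product, O7 is the ester oxygen, C4 is the enol carbon bearing the fluorinated ring, and C8 is a ketone carbon with O5 as its carbonyl oxygen. On geometries from B3LYP-D3(BJ)/def2-SVP throughout: electronic energies in the gas phase, with barriers from the reactant at its lowest located minimum. At B3LYP/def2-SVP this step's barrier is 12.2 kcal/mol, at B3LYP-D3(BJ)/def2-SVP 12.1 kcal/mol: a move by -0.1 kcal/mol. Of its class 208 steps are computed alike: for them that move has a median of -0.1 kcal/mol, and eight of ten lie between -1.8 kcal/mol and +0.3 kcal/mol: this step lies inside that span. The class's median move, -0.1 kcal/mol, is small: what counts on a next step of this class computed alike is the allowance: the barrier at B3LYP/def2-SVP with the median added came within 1.7 kcal/mol of the barrier at B3LYP-D3(BJ)/def2-SVP in eight of ten or more of these steps. On this step itself 12.2 kcal/mol with the median added gives 12.1 kcal/mol, 0.0 kcal/mol from the 12.1 kcal/mol at B3LYP-D3(BJ)/def2-SVP: within that allowance; taken as it is, the barrier at B3LYP/def2-SVP misses that at B3LYP-D3(BJ)/def2-SVP by 0.1 kcal/mol; this step is one of the 208 steps counted.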